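How high is the barrier for this one step: `c12c(S[C@H](c3ccccc3)[C:7](=[CH2:1])C1=O)cccc2.C[CH:4]C>>c1cc2S[C@H](c3ccccc3)[C:7](C(=O)c2cc1)[CH2:1][CH:4](C)C`?

The step is an attack of a carbon radical on the unsubstituted end of an alkene that bears a carbonyl group.

Read the substrate: a six-membered ring holding a sulfur atom and a carbonyl group, fused to a benzene ring, with a phenyl group on the ring carbon next to sulfur. C7 sits in that ring, bonded to the carbonyl carbon and to the carbon with the phenyl group. C1 is the methylene carbon on C7. C4 is the radical carbon of the isopropyl radical and carries two methyl groups.

One new bond to make: C1-C4 forms. Nothing is drawn as breaking, but C1-C7 drops to a single bond, and in the product the radical centre sits on C7, beside the carbonyl carbon.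

Two things to check at the saddle point. How far apart are C1 and C4 there? And how stretched is C1-C7 there?

The computation gives C1-C4 at 2.43 Å in the transition structure and C1-C7 at 1.35 Å at the saddle. The reference for the double bond is C1-C7 at 1.33 Å at the start of the path. For the single bonds, the reference is C1-C4 at 1.55 Å at the product end and C1-C7 at 1.49 Å at the end of the path.

Now the energies: gas-phase electronic energy is meant, counted from the complex of the two partners. The energies and coordinates were computed with OrbMol v2, a neural network potential.

Back to the height: the addition has a barrier that comes to 1.3 kcal/mol. And the balance between the two sides? The step comes with a -33.3 kcal/mol reaction energy from one end of the path to the other. A single arrangement and conformer of the partners was followed, and a lower one may exist. The potential mimics ωB97M-V with def2-TZVPD.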